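Notes to self, one azide step. What the forecaster could see: the structures, the bonds that change, the level, the medium and the question asked. What it could not see: any number of the calculation.

The step as drawn: `COC(=O)[N:9]=[N+:1]=[N-:2].CC(C)(C)[CH:8]=[CH2:3]>>COC(=O)[N:9]1[N:1]=[N:2][C@@H:8](C(C)(C)C)[CH2:3]1`. As drawn, from left to right, this step is a 1,3-dipolar cycloaddition of an azide to an alkene. Partner A is `COC(=O)[N:9]=[N+:1]=[N-:2]`, which bears N1, N2 and N9, and partner B is `[CH2:3]=[CH:8]C(C)(C)C`, which bears C3 and C8.

Reading the drawing: N9 is the nitrogen that carries the ester group, N1 is the central nitrogen and N2 the terminal one. C8 carries the tert-butyl group, and C3 is the methylene end. Two bonds form, N9-C3 and N2-C8, and they close a five-membered ring through N9, N1, N2, C8 and C3. C3-C8 drops to a single bond, and N9-N1 drops to a single bond as well.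

The forecaster expected the ester group to help a bit by lowering the orbital energy of partner A. It reasoned that partner B was only weakly activated. It expected the tert-butyl group to add some resistance near the forming N2-C8 bond. The forecaster concluded that this addition would be sluggish. The forecaster mistook N9 for the electrophilic end of partner A, which in an azide is the terminal nitrogen, N2. On that premise, it expected C3, the exposed terminal carbon, to be the more reactive site for N9. It expected N9-C3 to be the shorter forming bond. It expected N2-C8 at the substituted carbon to be the longer one. The forecaster assumed that the step would release only a moderate amount of energy. It concluded that the transition state would stand central on the path.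

Start with the geometry of the saddle point. The optimised structure has N9-C3 measuring 2.16 Å at the transition state. The forecast of 2.05 Å for N9-C3 turned out 0.11 Å too short, which counts as a hit. The other forming bond comes next, with N2-C8 measuring 2.21 Å. The forecast of 2.30 Å for N2-C8 turned out 0.09 Å too long, which counts as a hit. N2-C8 at the transition state, 2.21 Å, is longer than N9-C3, 2.16 Å. For scale, the path ends with N9-C3 measuring 1.46 Å at the product end of the path and N2-C8 measuring 1.49 Å. Along the path the bonds change in one stage.

Bond orders next: the charges are IAO charges and the bond orders are of Wiberg's kind, in the IAO basis, at B3LYP-D3(BJ)/def2-SVP. The two forming bonds reach an N9-C3 bond order of 0.30 at the transition state and an N2-C8 bond order of 0.33. The partners' own bonds stand at an N9-N1 bond order of 1.36, a C3-C8 bond order of 1.58 and an N1-N2 bond order of 2.14. N9-C3 has covered 31% of the way to its product bond order, and N2-C8 has covered 34% of the way to its product bond order. On average the two forming bonds stand at 32% of their change in bond order. The blind forecast that the transition state would be central does not hold: the saddle point is early.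

On charge, partner B has given up 0.13 e of charge at the transition state, and partner A has taken up 0.13 e of charge at the transition state. On the frontier orbitals, the gap from the HOMO of partner A to the LUMO of partner B at B3LYP-D3(BJ)/def2-SVP, 8.6 eV, is larger than the gap from the HOMO of partner B to the LUMO of partner A at B3LYP-D3(BJ)/def2-SVP, 5.5 eV.

Now the energies: the level is ωB97M-V/def2-TZVP//B3LYP-D3(BJ)/def2-SVP in the gas phase, the energies are given in electronic energy and a barrier is counted from the separated molecules, unless something else is named. Between the two ends of the step lies a -33.6 kcal/mol reaction energy at ωB97M-V/def2-TZVP//B3LYP-D3(BJ)/def2-SVP in the gas phase, in electronic energy, between the separate, relaxed molecules of the two sides. The saddle point asks for 23.2 kcal/mol of electronic energy to distort partner A into its transition-state shape at B3LYP-D3(BJ)/def2-SVP in the gas phase. The other partner needs 7.2 kcal/mol of electronic energy to distort partner B into its transition-state shape at B3LYP-D3(BJ)/def2-SVP in the gas phase. The contact at the saddle point brings an electronic interaction energy of -16.0 kcal/mol between the two distorted partners at the transition state at B3LYP-D3(BJ)/def2-SVP in the gas phase.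

Then the climb itself. A first value is a 14.3 kcal/mol barrier at B3LYP-D3(BJ)/def2-SVP in the gas phase, in electronic energy, above the separated molecules. The second value is a 21.7 kcal/mol barrier at ωB97M-V/def2-TZVP//B3LYP-D3(BJ)/def2-SVP in the gas phase, in electronic energy, above the separated molecules. The blind forecast of 25.0 kcal/mol for the barrier in electronic energy above the separated molecules at ωB97M-V/def2-TZVP//B3LYP-D3(BJ)/def2-SVP in the gas phase turned out 3.3 kcal/mol too high.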